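Read from `C[C:8]1=[N+:9]([O-:4])CCC1.C/[CH:5]=[CH:6]/C=O>>C[C@@:8]12CCC[N:9]1[O:4][C@H:6](C=O)[C@H:5]2C`, the bonds that have to be made are C8-C5 and O4-C6. Of the old bonds, C8-N9 drops to a single bond and C5-C6 drops to a single bond. The step drawn here, read from left to right, is a 1,3-dipolar cycloaddition of a nitrone to an alkene. In `C[C:8]1=[N+:9]([O-:4])CCC1`, O4 is bonded to N9, and C8 carries a methyl group and shares a five-membered ring with N9. In `C/[CH:5]=[CH:6]/C=O`, C5 bears a methyl group and C6 bears the formyl group. The product `C[C@@H:5]1[C@@H:6](C=O)[O:4][N:9]2CCC[C@@:8]12C` has two five-membered rings that share one bond. One of them is made of C8, N9, O4, C6 and C5.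

The drawings leave the energy open. The saddle point between these structures and the minima on both sides were optimised at B3LYP-D3(BJ)/def2-SVP in the gas phase; every other level in this discussion is a single point on those geometries. The saddle point is endo, with the formyl group s-cis to the reacting C5-C6 double bond. How high is the barrier at the level of the geometry? What does each single point give for the same saddle point, and how far does each lie from that first value? And what is the reaction energy at each level?

The setting, unless another is named: electronic energy, B3LYP-D3(BJ)/def2-SVP, the gas phase, with a barrier measured from the separated molecules. The saddle point at the geometry's own level carries a barrier that comes to 6.1 kcal/mol above the separated molecules, in electronic energy at B3LYP-D3(BJ)/def2-SVP in the gas phase. The first single point shows a barrier that comes to 18.0 kcal/mol above the separated molecules, in electronic energy at B3LYP/6-31G(d)//B3LYP-D3(BJ)/def2-SVP in the gas phase. With the second comes a barrier that comes to 7.0 kcal/mol above the separated molecules, in electronic energy at B3LYP-D3(BJ)/6-31G(d)//B3LYP-D3(BJ)/def2-SVP in the gas phase. The third brings a barrier that comes to 14.0 kcal/mol above the separated molecules, in electronic energy at B3LYP-D3(BJ)/def2-TZVP//B3LYP-D3(BJ)/def2-SVP in the gas phase. The fourth, the one with another functional, shows a barrier that comes to 13.1 kcal/mol above the separated molecules, in electronic energy at ωB97M-V/def2-TZVP//B3LYP-D3(BJ)/def2-SVP in the gas phase.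

Now the two ends of the step, taken as separate molecules. The geometry's own level yields a -17.9 kcal/mol reaction energy between the separate, relaxed molecules of the two sides, in electronic energy at B3LYP-D3(BJ)/def2-SVP in the gas phase. The first single point yields a -8.7 kcal/mol reaction energy between the separate, relaxed molecules of the two sides, in electronic energy at B3LYP/6-31G(d)//B3LYP-D3(BJ)/def2-SVP in the gas phase. The second has a -18.7 kcal/mol reaction energy between the separate, relaxed molecules of the two sides, in electronic energy at B3LYP-D3(BJ)/6-31G(d)//B3LYP-D3(BJ)/def2-SVP in the gas phase. The third has a -10.2 kcal/mol reaction energy between the separate, relaxed molecules of the two sides, in electronic energy at B3LYP-D3(BJ)/def2-TZVP//B3LYP-D3(BJ)/def2-SVP in the gas phase. The fourth closes the series with a -24.0 kcal/mol reaction energy between the separate, relaxed molecules of the two sides, in electronic energy at ωB97M-V/def2-TZVP//B3LYP-D3(BJ)/def2-SVP in the gas phase.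

Each single point can now be set beside the barrier at the geometry's own level, in the same order. For the first, in electronic energy in the gas phase, the change from B3LYP-D3(BJ)/def2-SVP to B3LYP/6-31G(d)//B3LYP-D3(BJ)/def2-SVP raises the barrier, counted from the separated molecules, by 11.9 kcal/mol. For the second, in electronic energy in the gas phase, the change from B3LYP-D3(BJ)/def2-SVP to B3LYP-D3(BJ)/6-31G(d)//B3LYP-D3(BJ)/def2-SVP moves the barrier, counted from the separated molecules, by 0.9 kcal/mol: the two values count as about the same. For the third, in electronic energy in the gas phase, the change from B3LYP-D3(BJ)/def2-SVP to B3LYP-D3(BJ)/def2-TZVP//B3LYP-D3(BJ)/def2-SVP raises the barrier, counted from the separated molecules, by 7.9 kcal/mol. For the fourth, in electronic energy in the gas phase, the change from B3LYP-D3(BJ)/def2-SVP to ωB97M-V/def2-TZVP//B3LYP-D3(BJ)/def2-SVP raises the barrier, counted from the separated molecules, by 7.0 kcal/mol.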